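Which bonds have to be made and broken in `CC(C)(C)[C:9]1=[C:8](F)[C:7](=[O:5])[C:10](=[O:4])[O:3]1>>CC(C)(C)[C:9]([C:8](F)=[C:7]=[O:5])=[O:3].[C-:10]#[O+:4]`, and what does the barrier of that step come to?

Two bonds have to break, O3-C10 and C10-C7, and no bond forms between atoms that are apart in the reactant. As drawn, from left to right, this step is a loss of carbon monoxide from a furan-2,3-dione to an alpha-oxoketene.

Start with the reactant, `CC(C)(C)[C:9]1=[C:8](F)[C:7](=[O:5])[C:10](=[O:4])[O:3]1`. It is a five-membered ring of O3, C9, C8, C7 and C10, with one ring oxygen and four ring carbons. C9 carries the tert-butyl group and is joined to O3 by a single bond and to C8 by a double bond. C8 carries the fluorine atom and is joined to C7 by a single bond. C7 is a carbonyl carbon with O5 as its oxygen. C10 is a second carbonyl carbon with O4 as its oxygen, and it stands between C7 and O3, so the two carbonyl groups are neighbours and C10 is the one bonded to the ring oxygen. No ring atom bears hydrogen.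

Breaking O3-C10 and C10-C7 takes C10 and O4 out of the ring as one unit and leaves an open chain. As drawn, four further bonds change their order. O3-C9 rises to a double bond. C8-C9 drops to a single bond. C7-C8 rises to a double bond. C10-O4 rises to a triple bond.

The chain is `CC(C)(C)[C:9](=[O:3])[C:8](F)=[C:7]=[O:5]`: C9 is now a carbonyl carbon bearing the tert-butyl group, and C7 is a ketene carbon, doubly bonded to both C8 and O5. The unit that leaves is `[C-:10]#[O+:4]`, carbon monoxide, with the formal negative charge on C10 and the formal positive charge on O4.

Both barriers are electronic energies in the gas phase, counted from the reactant at its lowest located minimum, on geometries from B3LYP-D3(BJ)/def2-SVP. Between B3LYP-D3(BJ)/def2-SVP and ωB97M-V/def2-TZVP this step's barrier moves by -0.4 kcal/mol: from 32.9 kcal/mol to 32.5 kcal/mol. Its class, 219 steps computed alike, has a median of -0.5 kcal/mol for that change, with eight of ten from -2.4 kcal/mol to +0.3 kcal/mol: this step lies inside that span. Between B3LYP-D3(BJ)/def2-SVP and ωB97M-V/def2-TZVP the class's median move is small, -0.5 kcal/mol: on a next step of this class computed alike it is the allowance that counts: 1.9 kcal/mol around the barrier at B3LYP-D3(BJ)/def2-SVP with the median added, as in eight of ten or more of these steps. For this step the sum is 32.4 kcal/mol and the barrier at ωB97M-V/def2-TZVP 32.5 kcal/mol: 0.1 kcal/mol apart, within the allowance.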